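Two bonds have to be made in `C[N-:5][N+:9]#[C:6]C(F)(F)F.FC(F)(F)[N:1]=[CH2:4]>>C[N:5]1[N:9]=[C:6](C(F)(F)F)[N:1](C(F)(F)F)[CH2:4]1`: C6-N1 and N5-C4. The step drawn here, read from left to right, is a 1,3-dipolar cycloaddition of a nitrile imine to an imine. In the nitrile imine `C[N-:5][N+:9]#[C:6]C(F)(F)F`, N5 carries a methyl group and a formal negative charge, while N9 carries a formal positive charge and is joined to C6 by a triple bond. C6 bears a trifluoromethyl group. In the imine `FC(F)(F)[N:1]=[CH2:4]`, N1 bears a trifluoromethyl group and is doubly bonded to C4, a methylene carbon with two hydrogens. The new bond C6-N1 joins the carbon end of the nitrile imine to the imine nitrogen, and the new bond N5-C4 joins the negatively charged nitrogen to the methylene carbon. No atom leaves its partner. N1-C4 drops to a single bond. On the product side, C6 and N9 share a double bond. The product `C[N:5]1[N:9]=[C:6](C(F)(F)F)[N:1](C(F)(F)F)[CH2:4]1` is a neutral five-membered ring of N5, N9, C6, N1 and C4, with no formal charges. This ring has three nitrogen atoms and two carbon atoms, and a trifluoromethyl group stands on each of the adjacent ring atoms C6 and N1. By reaction energy is meant the difference between the separate, relaxed molecules of the two sides; electronic energies in the gas phase are used throughout; the geometries come from B3LYP-D3(BJ)/def2-SVP and stay the same at both levels. This step's reaction energy is -63.2 kcal/mol at B3LYP-D3(BJ)/def2-SVP and -65.0 kcal/mol at ωB97M-V/def2-TZVP: the reaction energy shifts by -1.8 kcal/mol. For this class (49 counted steps), shifts run from -4.9 kcal/mol to -1.7 kcal/mol in eight cases of ten, with a median of -3.0 kcal/mol; among those counted, this step lies inside that span. On a further step of the class, the estimate of the reaction energy at ωB97M-V/def2-TZVP is the value at B3LYP-D3(BJ)/def2-SVP less 3.0 kcal/mol, with a margin of 1.9 kcal/mol (how far that span reaches from its median); the margin is on the shift between the two levels alone, not on how accurate either level is. Applied to this step, the rule turns -63.2 kcal/mol into -66.2 kcal/mol (less 3.0 kcal/mol), where ωB97M-V/def2-TZVP gives -65.0 kcal/mol; the two values lie 1.2 kcal/mol apart, inside the margin.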